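Look at the two reactants before anything else. The methyl member is `C[C:8](=O)[C:5](C)(C)/[CH:9]=[CH:7]\C` and the hydrogen member is `C/[CH:7]=[CH:9]\[C:5](C)(C)[CH:8]=O`. In both, the carbonyl carbon C8 is bonded to C5, C5 carries two methyl groups, and next to C5 stands the double bond C9-C7, with one methyl group on C7. What is changed? Only the group on C8, a methyl group in one member and a hydrogen in the other. Where does that group sit? Directly on a reacting atom, the one carbon that belongs to both the breaking and the forming bond.

Now set reactant and product side by side, as in `C[C:8](=O)[C:5](C)(C)/[CH:9]=[CH:7]\C>>C[C:8](=O)[CH:7](C)[CH:9]=[C:5](C)C`. C5-C8 breaks and C8-C7 forms. C9-C7 drops to a single bond, and C5-C9 rises to a double bond. The four reacting atoms C5, C8, C7 and C9 make up a four-membered ring at the transition state.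

What would you say about the barrier from the structures alone? A forecaster who saw no number expected much radical character on C8 at the transition state. The forecaster reasoned that a methyl group on C8 would stabilise such a carbon and would help the stretched bond to C5 let go. Against this, the forecaster argued that the methyl ketone would be better stabilised as a reactant than the aldehyde, and that the extra group would take up room near C5 and C7. It judged both effects small and expected the first to outweigh the second.

For the energies you need a convention: what follows is electronic energy at B3LYP-D3/TZVP in the gas phase wherever nothing else is named, with each barrier counted from the reactant as the data set optimised it on its own. The energies are the RGD1 data set's own, at B3LYP-D3/TZVP; the set assigned each saddle point to its reaction with a trained classifier and reports no path followed from any of them at a DFT level; bond orders and charges are ours, at B3LYP-D3(BJ)/def2-SVP on the data set's geometries. How do the two barriers compare? The calculation gives a plain reply: the barrier in electronic energy at B3LYP-D3/TZVP in the gas phase (above the reactant as the data set optimised it on its own) of the methyl member lies 1.8 kcal/mol above that of the hydrogen member. On which member has which barrier: the blind forecast that the methyl member would have the lower barrier does not hold: the barrier in electronic energy at B3LYP-D3/TZVP in the gas phase (above the reactant as the data set optimised it on its own) for the methyl member, 59.2 kcal/mol, is higher than that for the hydrogen member, 57.4 kcal/mol. On the size of the gap: the blind forecast of 1.5 kcal/mol for the gap by which the methyl member would lie below the other, both barriers taken in electronic energy at B3LYP-D3/TZVP in the gas phase (above the reactant as the data set optimised it on its own), came out 3.3 kcal/mol too large.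

Next, look at each saddle point. One word on the measure: the bond orders are of Wiberg's kind, in the IAO basis, at B3LYP-D3(BJ)/def2-SVP on the data set's geometries. The varied group stands on C8, and the bond to ask about at once is C5-C8. For the methyl member the calculation finds that at the transition state of the methyl member, C8-C7 is less advanced than C5-C8. For its partner, at the transition state of the hydrogen member, C5-C8 is further along than C8-C7. Where does the saddle point stand between the two sides? The calculation finds that the transition state is central in both members. Setting the two members side by side, bond by bond, the two members are about the same in the mean share of their change in bond order that the two forming and breaking bonds have made, the share of its change in bond order that C8-C7 has made, the share of its change in bond order that C5-C8 has made and the synchronicity, all at the transition state. And what of the energy between the two sides? Here the reaction energy in electronic energy at B3LYP-D3/TZVP in the gas phase (between the molecules of the two sides, each as the data set optimised it on its own) for the hydrogen member, -3.0 kcal/mol, and that for the methyl member, -3.7 kcal/mol, are about the same.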